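Notes to self on this step, reading the groups at the reacting atoms straight off the drawing: `CC(=O)N(C)[C:7](=[CH2:1])[CH-:9][N+:3](C)=[CH2:2]>>CC(=O)N(C)[C:7]1=[CH:9][N:3](C)[CH2:2][CH2:1]1`. The step drawn here, read from left to right, is a 1,5-electrocyclisation of a C-vinyl azomethine ylide.

The reactant is an open chain with no ring anywhere. C7 carries no hydrogen: it has a double bond to the methylene end C1, a single bond to C9, and a single bond to an amide nitrogen. That nitrogen has no label of its own. It bears a methyl group and an acetyl group, and both stay as drawn on the two sides of the arrow. C9 bears one hydrogen and the formal negative charge, and it links C7 to N3. N3 has the formal positive charge, carries a methyl group, and is double-bonded to the second methylene end, C2. So the reacting atoms run in a line, C1, C7, C9, N3, C2, with a methylene at each terminus and the two formal charges on neighbouring atoms in the interior. The molecule as a whole is neutral.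

C2-C1 forms between the two methylene ends. C9-C7 rises to a double bond. N3-C2 drops to a single bond. C7-C1 drops to a single bond.

New in the product is a five-membered ring with no formal charges. C1 and C2 are now adjacent ring methylenes, N3 is a neutral ring nitrogen still bearing its methyl group, and C9 keeps its one hydrogen. C7 holds the amide nitrogen outside the ring.

On geometries from B3LYP-D3(BJ)/def2-SVP throughout: electronic energies in the gas phase, with barriers from the reactant at its lowest located minimum. 9.4 kcal/mol at B3LYP-D3(BJ)/def2-SVP, 8.8 kcal/mol at ωB97M-V/def2-TZVP: this step's barrier moves by -0.6 kcal/mol between the two. Of its class 93 steps are computed alike: for them that move has a median of -1.6 kcal/mol, and eight of ten lie between -1.9 kcal/mol and -0.6 kcal/mol: this step lies at the upper edge of that span. For a next step of this class computed alike: add the class's median to the barrier at B3LYP-D3(BJ)/def2-SVP and allow for 1.0 kcal/mol: in eight of ten or more of these steps the sum lay that near the barrier at ωB97M-V/def2-TZVP. On this step itself 9.4 kcal/mol with the median added gives 7.8 kcal/mol, 1.0 kcal/mol from the 8.8 kcal/mol at ωB97M-V/def2-TZVP: within that allowance; with nothing added the two barriers lie 0.6 kcal/mol apart; this step is one of the 93 steps counted.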